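Let us start with what the forecaster had in front of it: the two structures, the bonds that change, the level, the medium and the question asked. It had no number of the calculation. Here is the step as drawn: `CC(=O)Oc1cc[c:3]([O:8]/[C:7](C)=[N:6]/C)cc1>>CC(=O)Oc1cc[c:3]([N:6](C)[C:7](C)=[O:8])cc1`. As drawn, from left to right, this step is a Chapman rearrangement.

We read the left side slowly. C3 is a ring carbon and carries O8. O8 is joined to C7, and C7 bears a methyl group and a double bond to N6. N6 bears a methyl group of its own. Across the ring from C3 stands the acetoxy group, and it appears unchanged on the right side. On the right side N6 is bonded to C3, keeps its methyl group and stays joined to C7, while O8 stands on C7 as a carbonyl oxygen. So C3-N6 forms and C3-O8 breaks. O8-C7 rises to a double bond, and C7-N6 drops to a single bond. The aryl ring passes from oxygen to nitrogen within one molecule.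

Given only this, what could one reason toward? The forecaster pictured N6 attacking C3 while C3-O8 opens. The forecaster reasoned that N6 would be a weakly basic nucleophile and that C3 would lack activation from a strongly electron-withdrawing ring substituent. It reasoned too that the geometry would force poor overlap between the nitrogen lone pair and the ring. The forecaster judged the acetoxy group to be nearly neutral, and it expected no strong substituent effect. From these points the forecaster reasoned toward its figure for the barrier.

For the saddle point the forecaster pictured a roughly synchronous exchange. It expected the forming C3-N6 to be somewhat longer than the breaking C3-O8, since it thought nitrogen the larger partner. Both distances should exceed those of either equilibrium bond. The forecaster reasoned that a strong driving force and a geometric constraint would pull against each other, and it concluded that the transition state would be central.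

Now we turn to the calculation, and every height from here on needs a stated footing. Energies are given in electronic energy at ωB97M-V/def2-TZVP//B3LYP-D3(BJ)/def2-SVP in the gas phase, unless something else is named, and a barrier is counted from the reactant at its lowest located minimum. Between the two ends of the step stands a reaction energy in electronic energy between the separate, relaxed molecules of the two sides at ωB97M-V/def2-TZVP//B3LYP-D3(BJ)/def2-SVP in the gas phase that comes to -20.9 kcal/mol.

Next come the surroundings of the molecule, taken at the smaller basis for both media. Going from the gas phase to the SMD (solvation model based on density) continuum model of toluene at B3LYP-D3(BJ)/def2-SVP, in electronic energy, lowers the barrier, counted from the reactant at its lowest located minimum, by 2.1 kcal/mol. Going from the gas phase to the SMD (solvation model based on density) continuum model of acetonitrile at B3LYP-D3(BJ)/def2-SVP, in electronic energy, lowers the barrier, counted from the reactant at its lowest located minimum, by 3.4 kcal/mol.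

How high is the climb itself? Keeping the structures of the saddle point and of the minima on both sides as B3LYP-D3(BJ)/def2-SVP gave them, the barrier in electronic energy above the reactant at its lowest located minimum in the gas phase is 40.9 kcal/mol at B3LYP-D3(BJ)/def2-SVP, 43.3 kcal/mol at M06-2X/6-311+G(d,p), 44.7 kcal/mol at M06-2X/6-31G(d), 38.7 kcal/mol at PBE0-D3(BJ)/def2-TZVP and 40.7 kcal/mol at ωB97M-V/def2-TZVP. The blind forecast of 38.0 kcal/mol for the barrier in electronic energy above the reactant at its lowest located minimum at ωB97M-V/def2-TZVP//B3LYP-D3(BJ)/def2-SVP in the gas phase was 2.7 kcal/mol too low.

We go on to the geometry and take the two bonds on C3 one at a time. On the oxygen side the calculation has a C3-O8 distance of 1.38 Å at the reactant end of the path, and then a C3-O8 distance of 1.70 Å at the transition state. The forecast of 1.87 Å for C3-O8 was 0.17 Å too long. On the nitrogen side the optimised structure has a C3-N6 distance of 1.82 Å. The forecast of 1.97 Å for C3-N6 was 0.15 Å too long, which counts as a hit. The path ends with a C3-N6 distance of 1.43 Å at the product end of the path.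

Distances alone leave open what the electrons are doing, so we need a measure for the bonds at the saddle point. By bond order is meant the Wiberg bond order in the IAO basis, by charge the IAO charge, at B3LYP-D3(BJ)/def2-SVP. Around C3 the saddle point has C3-N6 with a bond order of 0.51 at the transition state and C3-O8 with a bond order of 0.57. The link through C7 carries O8-C7 with a bond order of 1.27 and C7-N6 with a bond order of 1.56.

The charges come next, atom by atom, each beside its own starting value. On nitrogen we set N6 with a charge of -0.33 e at the reactant end of the path beside N6 with a charge of -0.22 e at the transition state. On oxygen we set O8 with a charge of -0.33 e at the reactant end of the path beside O8 with a charge of -0.40 e at the transition state. At the ring carbon we set C3 with a charge of 0.20 e at the reactant end of the path beside C3 with a charge of 0.24 e at the transition state.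

What remains is the overall form of the path and the place of the saddle point on it. The path has a single stage. C3-N6 has covered 50% of the way to its product bond order at the transition state, and C3-O8 has covered 42% of the way to its product bond order. On average the two forming and breaking bonds stand at 46% of their change in bond order. The blind forecast that the transition state would be central holds: the transition state is central.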